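At the reactant end of the path lies a single neutral molecule, `CN(C)CC[Se@@](C)=O`, and no bond has started to change. With labels on its reacting atoms, the reaction as drawn is `CN(C)[CH2:9][CH2:1][Se@@:3](C)=[O:2]>>CN(C)[CH:9]=[CH2:1].C[Se:3][OH:2]`. The step drawn here, read from left to right, is a selenoxide syn elimination.

The reactant is a short chain that can be read atom by atom. A dimethylamino group stands at one end, and its nitrogen is bonded to C9. C9 is a methylene carbon: it carries H9, a second hydrogen and the nitrogen, and it is joined to C1. C1 is a methylene carbon as well, bonded to C9 and to Se3. Se3 carries a methyl group and O2, drawn with a double bond, and the structure marks this selenium as a stereocentre. The reacting atoms thus make up a chain that runs from H9 through C9, C1 and Se3 to O2, and the ends of this chain, H9 and O2, are the atoms that become bonded.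

The dimethylamino group therefore sits directly on C9, the carbon that gives up a hydrogen, while the selenium sits on the neighbouring carbon, C1. Beyond the selenium and C9, C1 bears only its two hydrogens. The nitrogen is no reacting atom: none of the changing bonds touches it, and its two methyl groups stay in place. The methyl group on Se3 likewise stays on the selenium.

Between the two sides of the arrow, one bond forms and two break. H9-O2 forms. H9-C9 breaks, and H9 ends on O2. C1-Se3 breaks, and the selenium leaves the carbon chain. C9-C1 rises to a double bond, and Se3-O2 drops to a single bond.

One molecule thus becomes two. The first is `CN(C)[CH:9]=[CH2:1]`, an alkene in which C9 keeps the dimethylamino group and one hydrogen, and C1 is a methylene end. The other is `C[Se:3][OH:2]`, in which Se3 carries the methyl group and O2, and O2 carries the former H9.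

How far a bond has come means the share that it has made of its change in Wiberg bond order between the path's two ends; energies are electronic, at B3LYP-D3(BJ)/def2-SVP, in the gas phase, counted from the minimum at the reactant end of the path. The barrier comes to 19.1 kcal/mol, the reaction energy to -17.3 kcal/mol. The saddle point has H9-O2 at 1.36 Å (bond order 0.35), H9-C9 at 1.29 Å (bond order 0.53) and C1-Se3 at 2.49 Å (bond order 0.45). On the mean the three forming and breaking bonds have come 43% of their way at the saddle point; the 73 steps of its class computed alike show a median of 46%, eight of ten between 44% and 48%: this step lies at the lower edge of that span, within a point of its end. Of these steps the half with a reaction energy of -6.7 kcal/mol or under has its saddle points at a median of 46%, the other half at 47%: within a point of each other: in this class the two halves do not part; this step is of the more downhill half. Beside two other classes computed alike, from the most downhill on, each with its median reaction energy and the median of how far the bonds have come at its saddle points: a transfer of two hydrogens from a dihydroarene to an alkene, drawn as one step, 33 steps: -39.0 kcal/mol, 40%; a 1,3-shift of boron from carbon to oxygen in an alpha-boryl ketone, 59 steps: -13.4 kcal/mol, 52%; this step's class, 73 steps: -6.7 kcal/mol, 46%. A next step of this step's class has 2 points to allow for around the class's median: eight of ten or more of its steps keep within that. This step's barrier is better taken from ωB97M-V/def2-TZVP, which on the same geometries gives 27.6 kcal/mol. ωB97M-V/def2-TZVP also gives this step a reaction energy of -13.3 kcal/mol, though there it is not clearly the better level.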